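`CCC(=O)[C:5]1=[CH:2][CH2:11][CH2:3][CH:7]=[C:10]1C.Cl[C:6]#[CH:4]`

The bonds to be made and broken are H11-C4, H3-C6, H11-C11 and C3-H3, with their carbons labelled in this drawing: `CCC(=O)[C:5]1=[CH:2][CH2:11][CH2:3][CH:7]=[C:10]1C.Cl[C:6]#[CH:4]>>CCC(=O)[c:5]1[cH:2][cH:11][cH:3][cH:7][c:10]1C.Cl[CH:6]=[CH2:4]`. As drawn, from left to right, this step is a transfer of two hydrogens from a cyclohexadiene to an alkyne, drawn as one step. On the left stands the cyclohexadiene, a ring of six carbons, beside chloroacetylene. In the ring, C5-C2 and C7-C10 are the double bonds. C5 carries a propanoyl group, a ketone carbonyl with an ethyl chain, and C10 carries a methyl group. C11 and C3 are neighbouring methylene carbons, bonded to each other, with C11 also bonded to C2 and C3 also bonded to C7. Each of them holds one named hydrogen, H11 on C11 and H3 on C3, and one hydrogen with no label. In the partner, C4-C6 is a triple bond, C6 carries the chlorine and C4 carries a hydrogen. H11 passes from C11 to C4, and H3 passes from C3 to C6. C4-C6 drops to a double bond, which leaves C4 with two hydrogens and C6 with one hydrogen and the chlorine: this product is chloroethene. C11 and C3 are left with one hydrogen each, and the other product is an aryl ketone, a benzene ring with the propanoyl group on C5 and the methyl group on the neighbouring C10. The geometries come from B3LYP-D3(BJ)/def2-SVP and stay the same at both levels; a reaction energy is the difference between the separate, relaxed molecules of the two sides; electronic energies in the gas phase are used throughout. The reaction energy of this step is -61.1 kcal/mol at B3LYP-D3(BJ)/def2-SVP, -56.5 kcal/mol at ωB97M-V/def2-TZVP; the shift is +4.6 kcal/mol. Within the class, over 46 counted steps, the shift has a median of +4.2 kcal/mol, eight of ten from +3.3 kcal/mol to +5.3 kcal/mol; this step is among those counted and lies inside that span. On a further step of the class, add 4.2 kcal/mol to its reaction energy at B3LYP-D3(BJ)/def2-SVP to estimate the one at ωB97M-V/def2-TZVP, with a margin of 1.1 kcal/mol, that span's farthest reach from its median; what the margin covers is the shift's spread among the counted steps, not the error of either level. Worked on this step, -61.1 kcal/mol plus 4.2 kcal/mol makes -56.9 kcal/mol; the calculation at ωB97M-V/def2-TZVP has -56.5 kcal/mol, a gap of 0.4 kcal/mol, inside the margin; if the 4.2 kcal/mol is left out, the gap comes to 4.6 kcal/mol.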